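`C[C@@:4]1([CH:2]=O)[CH:5]=[CH:3][CH:8]=[C:6]1C1CCCC1>>C[C:4]1=[C:6](C2CCCC2)[CH:8]=[CH:3][C@H:5]1[CH:2]=O`

`COc1ccccc1[C:6]1=[CH:8][CH:3]=[CH:5][C@:4]1(C)[CH:2]=O>>COc1ccccc1[C:6]1=[C:4](C)[C@@H:5]([CH:2]=O)[CH:3]=[CH:8]1`

The pair shown is made of two reactions of a single class: from left to right as drawn, a [1,5]-sigmatropic shift of an acyl group around a cyclopentadiene ring each time.

Both reactions keep one ring of five carbons, with a methyl group and an aldehyde group on that ring on each side of the arrow. Each has one molecule on the left-hand side and one on the right-hand side, and the two are isomers. In the cyclopentyl member and in the 2-methoxyphenyl member alike, the left-hand side is a cyclopentadiene whose saturated ring carbon is C4, bearing the methyl group and the aldehyde carbon C2. On the right-hand side, the saturated ring carbon is C5, bearing a hydrogen and C2, while C4 bears the methyl group and has no bond to C2. The right-hand side has the new bond C2-C5, and C2-C4 is lost. Around the ring, C4-C6 and C3-C8 are single bonds on the left-hand side and double bonds on the right-hand side; C5-C3 and C8-C6 are double bonds on the left-hand side and single bonds on the right-hand side. The one group that is changed is the ring bonded to C6: a cyclopentyl ring in the cyclopentyl member, a 2-methoxyphenyl ring in the 2-methoxyphenyl member. It sits directly on C6 on both sides, and C6 is an atom whose ring bonds change. C6 is a ring neighbour of C4, and C4 stands between C6 and C5.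

Right-hand side less left-hand side, taken between the reactant and the product, each at its lowest located minimum: that is either member's reaction energy; lower means more negative or less positive, and a lower member is named only where the two differ by more than 1.0 kcal/mol; only the level changes; the reaction energies stay electronic and in the gas phase; the same structures, those optimised at B3LYP-D3(BJ)/def2-SVP, are used at both levels.

At B3LYP/def2-SVP, -1.8 kcal/mol is computed as the reaction energy of the cyclopentyl member, 0.7 kcal/mol as that of the 2-methoxyphenyl member; the difference comes to 2.5 kcal/mol, and the lower value belongs to the cyclopentyl member.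

The cyclopentyl member's reaction energy at B3LYP-D3(BJ)/def2-SVP amounts to 0.1 kcal/mol, the 2-methoxyphenyl member's to 2.7 kcal/mol: the cyclopentyl member is lower in reaction energy by 2.6 kcal/mol.

On paper, the 2-methoxyphenyl member's reaction forwards and the cyclopentyl member's backwards add up to an exchange, whose energy is the 2-methoxyphenyl member's reaction energy less the cyclopentyl member's.

Between B3LYP/def2-SVP and B3LYP-D3(BJ)/def2-SVP the shifts in reaction energy are +1.9 kcal/mol for the cyclopentyl member, +2.0 kcal/mol for the 2-methoxyphenyl member; the difference reads +2.5 kcal/mol at B3LYP/def2-SVP and +2.6 kcal/mol at B3LYP-D3(BJ)/def2-SVP and so changes by 0.1 kcal/mol.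

For 155 pairs from 129 reactions of the class, one reaction energy shifts by 0.9 kcal/mol and a pair's difference by 0.3 kcal/mol (median sizes); in eight pairs out of ten the difference changes by 0.8 kcal/mol at most; ranking is possible at B3LYP/def2-SVP for 77 pairs: at B3LYP-D3(BJ)/def2-SVP the ranking comes out the same in 66, opposite in none, too close to call in 11; that count includes this pair.

If the pair is a new one of this class, the difference at B3LYP/def2-SVP is kept as the estimate at B3LYP-D3(BJ)/def2-SVP, with 0.8 kcal/mol either way covering eight cases out of ten; of the 77 ranked pairs the ranking survives in 66; single reaction energies are shifted at least twice as much, 0.9 kcal/mol against 0.3 kcal/mol in the median; whether either level is right in itself, these counts do not say.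

The rule, applied to this pair, misses by 0.1 kcal/mol, within the 0.8 kcal/mol allowed; at B3LYP/def2-SVP as at B3LYP-D3(BJ)/def2-SVP, the lower reaction energy belongs to the cyclopentyl member.

How often such an estimate holds was counted on some computed cases of the class; for further cases it may hold less often.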